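`[Rh+2:1]<-1<-2<-3<-4(<-[c]5([c-]1(C)[c]2([c]4(C)[c]35C)C)C)(<-[n:2]1c(-c2[cH:6]c3cc(ccc3o2)O)ccc(NC)c1F)[O:3]C(C)=[O:4]`

Start with what stays the same on both sides of the step: the pyridine ring with its fluorine on the carbon beside N2 and its methylamino group, the benzofuran with its hydroxyl group, and the carbon-carbon bond that joins these two rings. Here is the step: `[Rh+2:1]<-1<-2<-3<-4(<-[c]5([c-]1(C)[c]2([c]4(C)[c]35C)C)C)(<-[n:2]1c(-c2[cH:6]c3cc(ccc3o2)O)ccc(NC)c1F)[O:3]C(C)=[O:4]>>[Rh+2:1]<-1<-2<-3<-4<-5([c:6]6c7c(oc6-c6[n:2]5c(F)c(NC)cc6)ccc(c7)O)(<-[c]5(C)[c]4([c-]1([c]2(C)[c]35C)C)C)<-[O:3]=C(C)[OH:4]` The step is a carbon-hydrogen cleavage at rhodium in which a bound carboxylate takes the hydrogen. As drawn, Rh1-C6 and H6-O4 form, and C6-H6 breaks. The origin of structures and energies is OrbMol v2, a neural network potential. What sits on the metal? The ligands on Rh1 at the start include pentamethylcyclopentadienyl and acetate, and N2 of the pyridine ring sits there as well. At the start C6 touches Rh1, a contact that is not drawn.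

The forecaster, who saw the structures, the kind of step and a remark on the starting form, and no number, reasoned that much of the cost of bringing the carbon-hydrogen bond to the cationic metal had already been paid in the starting minimum, with N2, O3 and C6 all at Rh1. What remained, it judged, was a short concerted transfer of H6 to the free carbonyl oxygen O4, with the acetate still held through O3. It took C6 as a carbon of an electron-rich benzofuran, enriched further by the ring oxygen and the hydroxyl group, and reckoned that it would support substantial metal-carbon bonding at the saddle. The methylamino group made the pyridine a better donor, it thought, although the fluorine beside N2 offset this and pressed against the crowded ring on the metal, a cost it judged about equal at the start and the saddle. It allowed some added strain from splayed exocyclic angles as the chelate closed. A tight gas-phase cation and a strong internal base then pointed it to a low barrier and a saddle fairly early to central.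

What did the metal-carbon contact do? Rh1-C6 measures 2.20 Å in the transition state, against 2.50 Å in the reactant form and 2.05 Å in the product form. The guess of 2.18 Å for Rh1-C6 at the transition state turned out 0.02 Å too short. And the moving hydrogen? C6-H6 is 1.08 Å in the reactant form and 1.34 Å at the transition state. For C6-H6 at the saddle point the guess stood at 1.32 Å, 0.02 Å too short. At the transition state H6-O4 is 1.28 Å, in the product form 0.99 Å. The angle C6-H6-O4 is 174° at the saddle point. Rh1-O3 passes from 2.06 Å in the reactant form to 2.10 Å at the transition state and to 2.17 Å in the product form. Rh1-N2 stays at 2.17 Å throughout. The angle O3-Rh1-C6 measures 97° in the transition state.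

Now the energies. OrbMol v2 approximates ωB97M-V/def2-TZVPD; a small network trained at that level on like steps corrected the electronic energies. The system bears a single positive charge in all, and the counterion was left out. The electronic energies contain no zero-point energy, and a hydrogen moves in this step. Numbers mean gas-phase electronic energy, measured from the starting minimum. On that scale you climb an 11.8 kcal/mol barrier. The barrier rests on a single initial conformer. The barrier is counted from the form with one free carboxylate arm, not from the chelate. The guess of 9.0 kcal/mol for the barrier was 2.8 kcal/mol too low. Where does the step finish? The end lies at 0.1 kcal/mol against the start, which counts as level.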